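In the alkene `C[C:5](C)=[CH:6]Oc1ccccc1` the two ends of the double bond carry quite different groups: C5 bears two methyl groups and no hydrogen, while C6 bears one hydrogen and the phenoxy group, attached through its oxygen. Its partner is diazomethane, `[CH2:7]=[N+:3]=[N-:1]`, a chain of three atoms in which the methylene end C7 is bonded to the central nitrogen N3, and N3 to the terminal nitrogen N1. As drawn, N3 carries the formal positive charge and N1 the formal negative one.

The two ends of that chain, C7 and N1, must each find a carbon of the double bond, and there are two ways of pairing them. In the methyl-bearing carbon at nitrogen path, `[CH2:7]=[N+:3]=[N-:1].C[C:5](C)=[CH:6]Oc1ccccc1>>C[C:5]1(C)[N:1]=[N:3][CH2:7][C@H:6]1Oc1ccccc1`, C7-C6 forms and N1-C5 forms. In the methyl-bearing carbon at carbon path, `[CH2:7]=[N+:3]=[N-:1].C[C:5](C)=[CH:6]Oc1ccccc1>>C[C:5]1(C)[CH2:7][N:3]=[N:1][C@H:6]1Oc1ccccc1`, C7-C5 forms and N1-C6 forms. Each pairing makes one new carbon-carbon bond and one new carbon-nitrogen bond, and each closes a ring of five atoms. The products are `C[C:5]1(C)[N:1]=[N:3][CH2:7][C@H:6]1Oc1ccccc1` and `C[C:5]1(C)[CH2:7][N:3]=[N:1][C@H:6]1Oc1ccccc1`. They differ in whether the carbon with the two methyl groups is bonded to a ring nitrogen or to the ring methylene. In both products C5-C6 drops to a single bond, and C7-N3 drops to a single bond as well. N3 gains no new partner and stays between N1 and C7. The bonds to the methyl groups and to the phenoxy oxygen are untouched on either path.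

The forecaster reasoned that a C7-C5 bond running ahead would leave positive character on C6. It thought that the phenoxy oxygen would stabilize that character by donation. It expected N1 to close onto a carbon already made electrophilic. The forecaster argued that the other pairing would set the leading carbon-carbon bond at C6, where the alkene would be least able to accept it. It expected a penalty from the two methyl groups on both pairings alike. It thought that orbital matching would also join C7 to C5. The forecaster judged that the electronic advantage would outweigh the shared cost. The forecaster expected that the methyl-bearing carbon at carbon path would have the lower barrier. It also guessed the size of the gap between the two barriers.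

Unless something else is named, barriers are counted from the separated molecules and given in electronic energy, in the gas phase, at ωB97M-V/def2-TZVP//B3LYP-D3(BJ)/def2-SVP. On the order of the two barriers, the blind forecast that the methyl-bearing carbon at carbon path would have the lower barrier does not hold: the barrier in electronic energy above the separated molecules at ωB97M-V/def2-TZVP//B3LYP-D3(BJ)/def2-SVP in the gas phase on the methyl-bearing carbon at nitrogen path, 19.6 kcal/mol, is lower than that on the methyl-bearing carbon at carbon path, 21.7 kcal/mol. The blind forecast of 3.0 kcal/mol for the gap by which the methyl-bearing carbon at carbon path would lie below the other, both barriers taken in electronic energy above the separated molecules at ωB97M-V/def2-TZVP//B3LYP-D3(BJ)/def2-SVP in the gas phase, came out 5.1 kcal/mol too large. The methyl-bearing carbon at nitrogen path is favoured over the methyl-bearing carbon at carbon path, of the paths computed: the barrier in electronic energy above the separated molecules at ωB97M-V/def2-TZVP//B3LYP-D3(BJ)/def2-SVP in the gas phase of the methyl-bearing carbon at nitrogen path lies 2.1 kcal/mol below that of the methyl-bearing carbon at carbon path.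

What do the two saddle points look like? In each of them the reacting atoms form a ring of five atoms. By bond order is meant the Wiberg bond order in the IAO basis, by charge the IAO charge, at B3LYP-D3(BJ)/def2-SVP. The transition state is early in both paths. How far have the new bonds come? C7-C6 stands at 36% of its change in bond order at the transition state of the methyl-bearing carbon at nitrogen path, and N1-C5 stands at 28% of its change in bond order. For the rival pairing, C7-C5 stands at 37% of its change in bond order at the transition state of the methyl-bearing carbon at carbon path, and N1-C6 stands at 29% of its change in bond order.

Now the charges, beginning at the two ends of the diazomethane chain. The two paths are about the same in the charge on C7 and the charge on N1, all at the transition state. The two carbons of the former double bond come next, and here the calculation has 0.02 e on C6 at the transition state of the methyl-bearing carbon at nitrogen path and -0.01 e on C5. The same two carbons on the other pairing carry 0.00 e on C5 at the transition state of the methyl-bearing carbon at carbon path and 0.00 e on C6.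

The two ring products remain to be compared. The pairing that joins C5 to N1 comes to a reaction energy of -38.5 kcal/mol in electronic energy between the separate, relaxed molecules of the two sides at ωB97M-V/def2-TZVP//B3LYP-D3(BJ)/def2-SVP in the gas phase on the methyl-bearing carbon at nitrogen path. The pairing that joins C5 to C7 comes to a reaction energy of -37.5 kcal/mol in electronic energy between the separate, relaxed molecules of the two sides at ωB97M-V/def2-TZVP//B3LYP-D3(BJ)/def2-SVP in the gas phase on the methyl-bearing carbon at carbon path. The same two transition states can be weighed once more with the method that produced their geometries: the barrier in electronic energy above the separated molecules at B3LYP-D3(BJ)/def2-SVP in the gas phase on the methyl-bearing carbon at carbon path, 17.2 kcal/mol, and that on the methyl-bearing carbon at nitrogen path, 16.2 kcal/mol, are about the same.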